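The alkyne `[CH:2]#[C:8]C` ends in a carbon, C2, that bears one hydrogen, and its inner carbon, C8, bears the methyl group. The boron compound `[Cl:3][B:1]1Oc2ccccc2O1` has a five-membered ring of boron, two oxygen atoms and two carbon atoms of a benzene ring. Outside that ring, B1 carries the chlorine Cl3. The step as drawn is `C[C:8]#[CH:2].c1ccc2c(c1)O[B:1]([Cl:3])O2>>C/[C:8](=[CH:2]/[B:1]1Oc2ccccc2O1)[Cl:3]`. As drawn, from left to right, this step is a haloboration of an alkyne, boron and the halogen adding to one side over four centres. C2-B1 forms and C8-Cl3 forms, while B1-Cl3 breaks. In the product, B1 is bonded to C2, which still bears its hydrogen, and Cl3 is bonded to C8, which still bears the methyl group. The carbon-carbon triple bond of the alkyne is a double bond in the product.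

The saddle point and the minima on both sides were optimised at B3LYP-D3(BJ)/def2-SVP in gas phase, and every further level here is a single point on those structures. How high is the barrier of this step? How far does that number differ from one level to another, and what reaction energy does each level give?

Here the level is B3LYP-D3(BJ)/def2-SVP in the gas phase, energies are told in electronic energy and a barrier is measured from the separated molecules, save where something else is named. For the geometry's own level, the calculation gives a 20.7 kcal/mol barrier at B3LYP-D3(BJ)/def2-SVP in the gas phase, in electronic energy, above the separated molecules. The first single point yields a 24.5 kcal/mol barrier at B3LYP-D3(BJ)/def2-TZVP//B3LYP-D3(BJ)/def2-SVP in the gas phase, in electronic energy, above the separated molecules. With a new functional on that basis set, the second single point comes to a 21.3 kcal/mol barrier at PBE0-D3(BJ)/def2-TZVP//B3LYP-D3(BJ)/def2-SVP in the gas phase, in electronic energy, above the separated molecules. The third, with a further functional and a further basis set, yields a 26.3 kcal/mol barrier at M06-2X/6-31G(d)//B3LYP-D3(BJ)/def2-SVP in the gas phase, in electronic energy, above the separated molecules. A fourth functional enters with a 23.6 kcal/mol barrier at ωB97X-D/def2-SVP//B3LYP-D3(BJ)/def2-SVP in the gas phase, in electronic energy, above the separated molecules. That same functional on its second basis set yields a 26.3 kcal/mol barrier at ωB97X-D/6-311+G(d,p)//B3LYP-D3(BJ)/def2-SVP in the gas phase, in electronic energy, above the separated molecules.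

Now the reaction energies, in the same order of levels. From the two reactants to the product, the starting value is a -23.3 kcal/mol reaction energy at B3LYP-D3(BJ)/def2-SVP in the gas phase, in electronic energy, between the separate, relaxed molecules of the two sides. The first single point yields a -20.8 kcal/mol reaction energy at B3LYP-D3(BJ)/def2-TZVP//B3LYP-D3(BJ)/def2-SVP in the gas phase, in electronic energy, between the separate, relaxed molecules of the two sides. Next comes a -25.0 kcal/mol reaction energy at PBE0-D3(BJ)/def2-TZVP//B3LYP-D3(BJ)/def2-SVP in the gas phase, in electronic energy, between the separate, relaxed molecules of the two sides. The third single point yields a -22.5 kcal/mol reaction energy at M06-2X/6-31G(d)//B3LYP-D3(BJ)/def2-SVP in the gas phase, in electronic energy, between the separate, relaxed molecules of the two sides. The last two entries are a -22.8 kcal/mol reaction energy at ωB97X-D/def2-SVP//B3LYP-D3(BJ)/def2-SVP in the gas phase, in electronic energy, between the separate, relaxed molecules of the two sides and a -20.7 kcal/mol reaction energy at ωB97X-D/6-311+G(d,p)//B3LYP-D3(BJ)/def2-SVP in the gas phase, in electronic energy, between the separate, relaxed molecules of the two sides.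

What remains is the shift of each barrier against the level at which the structures were optimised, taken once more in the same order. With B3LYP-D3(BJ)/def2-SVP as the reference, B3LYP-D3(BJ)/def2-TZVP//B3LYP-D3(BJ)/def2-SVP gives a barrier, counted from the separated molecules, that is 3.8 kcal/mol higher, in electronic energy in the gas phase. Next, with B3LYP-D3(BJ)/def2-SVP as the reference, PBE0-D3(BJ)/def2-TZVP//B3LYP-D3(BJ)/def2-SVP moves the barrier, counted from the separated molecules, by no more than 0.6 kcal/mol, in electronic energy in the gas phase: the two values count as about the same. For the third single point, with B3LYP-D3(BJ)/def2-SVP as the reference, M06-2X/6-31G(d)//B3LYP-D3(BJ)/def2-SVP gives a barrier, counted from the separated molecules, that is 5.6 kcal/mol higher, in electronic energy in the gas phase. For the fourth, with B3LYP-D3(BJ)/def2-SVP as the reference, ωB97X-D/def2-SVP//B3LYP-D3(BJ)/def2-SVP gives a barrier, counted from the separated molecules, that is 2.9 kcal/mol higher, in electronic energy in the gas phase. For the fifth, with B3LYP-D3(BJ)/def2-SVP as the reference, ωB97X-D/6-311+G(d,p)//B3LYP-D3(BJ)/def2-SVP gives a barrier, counted from the separated molecules, that is 5.6 kcal/mol higher, in electronic energy in the gas phase.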